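`C[C:2]1(C)[O:3][CH:5]=[C:6]1C1CCC1>>C[C:2](C)=[C:6](C1CCC1)[CH:5]=[O:3]`

`COC(=O)c1ccc([C:6]2=[CH:5][O:3][C:2]2(C)C)cc1>>COC(=O)c1ccc([C:6]([CH:5]=[O:3])=[C:2](C)C)cc1`

As drawn, from left to right, either reaction is a four-electron ring opening of a 2H-oxete.

One change between the two structures, and it's the group on C6: the cyclobutyl member has a cyclobutyl ring there, the 4-(methoxycarbonyl)phenyl member a benzene ring carrying a methyl ester para to C6. Everything else in the drawings is identical, so the rest of these notes covers both.

Each reactant is a four-membered ring of three carbons and one oxygen. Walking round it: C2 holds two methyl groups and is bonded to O3 and C6; O3 bridges C2 and C5; C5 has one hydrogen and a double bond to C6.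

Bond changes: O3-C2 breaks, and that opens the ring. C5-C6 drops to a single bond. O3-C5 rises to a double bond. C6-C2 rises to a double bond. No bond forms between atoms that start unbonded.

Where the changed group sits: on C6, which is not an end of O3-C2 but is bonded directly to C2, so the group stands next to the bond that breaks. C6 is also an end of both C5-C6 and C6-C2. Neither the cyclobutyl ring nor the benzene ring has a bond that changes as drawn.

Products: aldehydes with C5 as the aldehyde carbon and O3 as its oxygen. C6 carries that aldehyde carbon and the varied group, and its double bond goes to C2, which still holds the two methyl groups.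

For either member a barrier is the height above the reactant at its lowest located minimum; two barriers that lie 1.0 kcal/mol or less apart count as too close to call; each structure is the one optimised at B3LYP-D3(BJ)/def2-SVP, whatever the level of its energy; the kind of energy and the medium stay the same throughout: electronic energy, in the gas phase.

The cyclobutyl member comes to a barrier of 26.4 kcal/mol at B3LYP-D3(BJ)/def2-SVP, the 4-(methoxycarbonyl)phenyl member to one of 24.0 kcal/mol; between the two lies a gap of 2.4 kcal/mol, the 4-(methoxycarbonyl)phenyl member being the lower.

At ωB97M-V/def2-TZVP the calculation gives 30.1 kcal/mol for the cyclobutyl member and 27.8 kcal/mol for the 4-(methoxycarbonyl)phenyl member; between the two lies a gap of 2.3 kcal/mol, the 4-(methoxycarbonyl)phenyl member being the lower.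

The cyclobutyl member's barrier moves by +3.7 kcal/mol from B3LYP-D3(BJ)/def2-SVP to ωB97M-V/def2-TZVP, the 4-(methoxycarbonyl)phenyl member's by +3.8 kcal/mol; the 4-(methoxycarbonyl)phenyl member's barrier less the cyclobutyl member's makes a gap of -2.4 kcal/mol before the change and of -2.3 kcal/mol after, a move of 0.1 kcal/mol.

With 367 pairs of 263 reactions of this class counted, the same change of level moves a barrier by 3.5 kcal/mol in the median and a pair's gap by 0.3 kcal/mol, sizes without sign; eight of ten gaps move by 1.5 kcal/mol or less; of the 295 pairs whose gap is called at B3LYP-D3(BJ)/def2-SVP, the order at ωB97M-V/def2-TZVP is the same in 278, the reverse in none and too close to call in 17; this pair is among those counted.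

Turning to a further pair of the class, the gap at ωB97M-V/def2-TZVP is usually found within 1.5 kcal/mol of the gap at B3LYP-D3(BJ)/def2-SVP; against a gap's 0.3 kcal/mol, a barrier's own median move is 3.5 kcal/mol: twice as much or more; none of these numbers says how accurate either level is.

This pair's gap moves by 0.1 kcal/mol, within the allowance of 1.5 kcal/mol; the pair's order holds: the 4-(methoxycarbonyl)phenyl member has the lower barrier at B3LYP-D3(BJ)/def2-SVP and at ωB97M-V/def2-TZVP.

How often such an estimate holds was counted on some computed cases of the class; for further cases it may hold less often.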